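Start with the bonds that have to be made and broken, and read them off the reaction: `C[C:6](=[CH2:1])[CH-:7][N+:4]#[C:2]c1ncco1>>C[C:6]1=[CH:7][N:4]=[C:2](c2ncco2)[CH2:1]1`. Which bond is new? C2-C1 forms. Which one breaks? As drawn, none does. C6-C1 drops to a single bond, C2-N4 drops from a triple to a double bond, and C7-C6 rises to a double bond. Look at the two ends of the chain: C1 is the methylene end on C6, and C2 is the carbon joined to N4, so a ring closes. The reactant carries a negative charge on C7 and a positive charge on N4, and the product is drawn with no charges at all.

As drawn, from left to right, this step is a 1,5-electrocyclisation of a C-vinyl nitrile ylide.

How high is the barrier to this closure? Does the number stay put when you change the kind of energy? And where do you start counting? One convention comes before any figure: barriers are counted from the reactant at its lowest located minimum; unless something else is named they are given in electronic energy, in the gas phase, at ωB97M-V/def2-TZVP//B3LYP-D3(BJ)/def2-SVP. For this closure, the calculation arrives at a barrier in electronic energy above the reactant at its lowest located minimum at ωB97M-V/def2-TZVP//B3LYP-D3(BJ)/def2-SVP in the gas phase that comes to 12.7 kcal/mol.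

Now go through the kinds of energy. Zero-point energy is the vibrational energy that a molecule keeps even at absolute zero. Include it and you have a barrier in electronic energy with zero-point energy above the reactant at its lowest located minimum at ωB97M-V/def2-TZVP//B3LYP-D3(BJ)/def2-SVP in the gas phase that comes to 12.2 kcal/mol. Next comes enthalpy, with a barrier in enthalpy above the reactant at its lowest located minimum at ωB97M-V/def2-TZVP//B3LYP-D3(BJ)/def2-SVP in the gas phase that comes to 11.7 kcal/mol. What about free energy? The harmonic treatment yields a barrier in free energy (harmonic, 1 atm) above the reactant at its lowest located minimum at ωB97M-V/def2-TZVP//B3LYP-D3(BJ)/def2-SVP in the gas phase that comes to 13.2 kcal/mol. Change the standard state and you find a barrier in free energy (harmonic, 1 M) above the reactant at its lowest located minimum at ωB97M-V/def2-TZVP//B3LYP-D3(BJ)/def2-SVP in the gas phase that comes to 13.2 kcal/mol. Now treat the low modes after Grimme, and you reach a barrier in free energy (low modes after Grimme, 1 atm) above the reactant at its lowest located minimum at ωB97M-V/def2-TZVP//B3LYP-D3(BJ)/def2-SVP in the gas phase that comes to 12.7 kcal/mol. Change the standard state once again and you get a barrier in free energy (low modes after Grimme, 1 M) above the reactant at its lowest located minimum at ωB97M-V/def2-TZVP//B3LYP-D3(BJ)/def2-SVP in the gas phase that comes to 12.7 kcal/mol. And at the level of the geometries, what does that last kind of energy do to the barrier? At B3LYP-D3(BJ)/def2-SVP in the gas phase, free energy (low modes after Grimme, 1 M) in place of electronic energy moves the barrier, counted from the reactant at its lowest located minimum, by 0.0 kcal/mol, which counts as about the same.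

So where does the count begin? Each barrier so far starts from the reactant at its lowest located minimum. The minimum at the reactant end of the path is a starting point of its own. Counted from there, the calculation has a barrier in electronic energy above the minimum at the reactant end of the path at ωB97M-V/def2-TZVP//B3LYP-D3(BJ)/def2-SVP in the gas phase that comes to 10.3 kcal/mol.

Where does the step lead? The closure has a reaction energy of -45.7 kcal/mol in electronic energy between the minima at the two ends of the path at B3LYP-D3(BJ)/def2-SVP in the gas phase. The step has a reaction energy of -53.0 kcal/mol in electronic energy between the minima at the two ends of the path at ωB97M-V/def2-TZVP//B3LYP-D3(BJ)/def2-SVP in the gas phase.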